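Start at the reactant end of the path, before any bond has started to change: two separate molecules stand there. The reaction is `[CH:8]#[N+:6][CH2-:3].Fc1cc(F)cc([C:9]#[N:4])c1>>Fc1cc(F)cc([C:9]2=[N:4][CH2:3][N:6]=[CH:8]2)c1`. As drawn, from left to right, this step is a 1,3-dipolar cycloaddition of a nitrile ylide to a nitrile.

One molecule, `[CH:8]#[N+:6][CH2-:3]`, is a chain of three heavy atoms. C8, at one end, carries one hydrogen and is joined by a triple bond to N6. N6 bears the formal positive charge, has no substituent of its own and is joined by a single bond to C3. C3, the methylene end of the chain, carries two hydrogens and the formal negative charge. The other molecule, `Fc1cc(F)cc([C:9]#[N:4])c1`, is a benzonitrile. Its cyano group consists of C9 and N4, joined by a triple bond. C9 is bonded to a benzene ring, and N4 is the terminal atom of the group. The ring bears two fluorine atoms, both meta to the ring carbon that holds C9, while the two ortho positions carry hydrogen.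

Two bonds form in this step, and as drawn none breaks. C8-C9 is a new bond that joins the hydrogen-bearing end of the chain to the cyano carbon. C3-N4 is a new bond that joins the methylene end to the cyano nitrogen. C9-N4 drops to a double bond, and so does C8-N6. N6-C3 is drawn as a single bond on both sides of the arrow. Of the four atoms joined by the new bonds, C9 alone carries a carbon substituent, the difluorophenyl group; C8 and C3 carry hydrogen, and N4 carries nothing beyond its bond to C9.

The product, `Fc1cc(F)cc([C:9]2=[N:4][CH2:3][N:6]=[CH:8]2)c1`, is drawn as a five-membered ring with two ring nitrogens, a methylene group between them and the difluorophenyl group on a ring carbon. Its formal charges are gone. Going round this ring, the atoms run C9, N4, C3, N6, C8 and back to C9. C3 now stands between N4 and N6, C8 keeps its hydrogen, and C9 keeps the difluorophenyl group.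

A bond's progress is the share made of its change in Wiberg bond order from end to end of the path; the energies, electronic, in the gas phase, at B3LYP-D3(BJ)/def2-SVP, count from the complex of the two partners. The barrier comes to 12.3 kcal/mol, the reaction energy to -56.8 kcal/mol. The saddle point has C8-C9 at 2.28 Å (bond order 0.28) and C3-N4 at 2.36 Å (bond order 0.21). On the mean the two forming bonds have come 23% of their way at the saddle point; the 32 steps of its class computed alike show a median of 23%, eight of ten between 18% and 24%: this step lies at that median. Up to a reaction energy of -57.0 kcal/mol, their median, these steps make up the more downhill half, with saddle points at a median of 22%; the other half at 24%: in this class the bonds have come less far at the saddle points of the more downhill steps; this step is of the less downhill half. Over 154 classes computed alike the classes' saddle points lie at a median of 26% in the most downhill third of the classes, by their median reaction energies (-108.0 kcal/mol to -35.0 kcal/mol), of 39% in the middle third and of 51% in the third at the uphill end (-10.0 kcal/mol to +38.3 kcal/mol); this step's class, at -57.0 kcal/mol, stands in the first third; for related steps textbooks know this direction, the more downhill the earlier the saddle point, as the Hammond postulate. In this step's class the bonds have come within 5 points of the class's median in eight of ten or more of the steps: so much to allow for on a next step of the class; less far the more downhill that next step is.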